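Notes to self on this step. Start with the drawing: `O=S(c1cc(c[c:6]c1N(C(=O)C1CC1)C[CH:4]=[CH2:7])-c1[nH]c(sc1)=O)(NC1CCCC1)=O>>O=c1scc([nH]1)-c1cc(S(=O)(NC2CCCC2)=O)c2[c:6]([C@H:4]([CH2:7])CN2C(C2CC2)=O)c1`. C6 is the aryl carbon with the open valence. One of its ring neighbours carries only hydrogen; the other carries the amide nitrogen. Next along the ring from that nitrogen-bearing carbon sits the cyclopentyl sulfonamide group, and the thiazolone ring stands on the carbon two positions from C6 on the other side. The nitrogen has two further substituents: a cyclopropanecarbonyl group and the allyl group. In the allyl group, C4 is the internal alkene carbon, one methylene away from the nitrogen, and C7 is the terminal methylene. The drawing shows a five-membered ring closure by an aryl radical onto an allyl group.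

Compare the two sides. C4-C6 forms, and C7-C4 drops to a single bond. In the product the open valence sits on C7, which hangs off the new ring at C4.

What do I want to know? How long is C4-C6 at the saddle point? How far has C7-C4 stretched there? Then, how large is the barrier, and where does the product lie in energy?

For the new bond, the calculated structures give C4-C6 measuring 2.26 Å at the saddle and C4-C6 at 1.52 Å at the path's end. For the alkene bond, the three pictures show a C7-C4 length of 1.32 Å at the reactant end, C7-C4 at 1.35 Å at the saddle point and C7-C4 at 1.48 Å at the path's product end.

Now the energies, and for these: gas-phase free energy (298 K and 1 atm, low modes after Grimme) is meant, measured from the reactant-side minimum. The geometries and energies are those of OrbMol v2, which is a neural network potential. The computation returns a barrier of 5.2 kcal/mol. The step as a whole comes with a -29.5 kcal/mol reaction energy between the two end minima. The path started from one starting conformer. The potential imitates ωB97M-V in def2-TZVPD.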